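A: In `FC(F)(F)O[C:2](COC/[CH:4]=[CH:7]/[CH:6]=[CH2:8])=[CH2:5]>>FC(F)(F)O[C@:2]12COC[C@@H:4]1[CH:7]=[CH:6][CH2:8][CH2:5]2` the bonds to be made are C8-C5 and C4-C2.

B: And what has to break?

A: No bond is broken outright. C5-C2 drops to a single bond, C7-C4 drops to a single bond, C8-C6 drops to a single bond, and C6-C7 rises to a double bond.

B: What holds the two reacting ends together, and what rings does the product have?

A: C2 carries the oxygen of the trifluoromethoxy group, and a chain of two methylene groups around a second oxygen ties C2 to C4. The product has a five-membered ring holding that chain and a six-membered carbon ring, and the two rings share C4-C2.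

A: The step drawn here, read from left to right, is an intramolecular Diels-Alder reaction.

B: At which level was the saddle point found?

A: The saddle point and the minima on both sides were optimised at B3LYP-D3(BJ)/def2-SVP, in the gas phase. The ring fusion at that saddle point is trans. Every other level here is a single point on those geometries.

B: Two other levels are at hand, B3LYP/def2-SVP and PBE0-D3(BJ)/def2-SVP. In which direction does the barrier differ at each, and by how much? And what are the barriers themselves?

A: Take the convention before any number. Unless something else is named, barriers are counted from the reactant at its lowest located minimum and given in electronic energy, in the gas phase, at B3LYP-D3(BJ)/def2-SVP. Now the first of the two levels. Going from B3LYP-D3(BJ)/def2-SVP to B3LYP/def2-SVP//B3LYP-D3(BJ)/def2-SVP, in electronic energy in the gas phase, raises the barrier, counted from the reactant at its lowest located minimum, by 7.3 kcal/mol.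

B: And the other level?

A: Going from B3LYP-D3(BJ)/def2-SVP to PBE0-D3(BJ)/def2-SVP//B3LYP-D3(BJ)/def2-SVP, in electronic energy in the gas phase, lowers the barrier, counted from the reactant at its lowest located minimum, by 2.0 kcal/mol.

B: Those are differences between levels. What are the barriers?

A: On the geometries optimised at B3LYP-D3(BJ)/def2-SVP, the saddle point's and those of the minima on both sides, the barrier in electronic energy above the reactant at its lowest located minimum in the gas phase comes to 23.5 kcal/mol at B3LYP-D3(BJ)/def2-SVP, 30.8 kcal/mol at B3LYP/def2-SVP and 21.5 kcal/mol at PBE0-D3(BJ)/def2-SVP.

B: Now the reaction energies, from `C=C/C=C/COCC(=C)OC(F)(F)F` to `FC(F)(F)O[C@@]12CCC=C[C@H]1COC2`. What does each of the three levels give?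

A: The level of the geometries has a reaction energy that comes to -32.1 kcal/mol in electronic energy between the reactant and the product, each at its lowest located minimum at B3LYP-D3(BJ)/def2-SVP in the gas phase. The first single point brings a reaction energy that comes to -26.1 kcal/mol in electronic energy between the reactant and the product, each at its lowest located minimum at B3LYP/def2-SVP//B3LYP-D3(BJ)/def2-SVP in the gas phase. The second single point brings a reaction energy that comes to -42.0 kcal/mol in electronic energy between the reactant and the product, each at its lowest located minimum at PBE0-D3(BJ)/def2-SVP//B3LYP-D3(BJ)/def2-SVP in the gas phase.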